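Look at what the forecaster had in front of it: the structures, the bonds that change, the level, the medium and the question asked. What did it lack? Every number of the calculation. You start from the same place, with this reaction: `COC(=O)C[c:6]1[n:10][n:3][cH:9][n:7][n:11]1.CO[C:1]#[CH:5]>>COC(=O)C[C@:6]12[N:10]=[N:3][C@H:9]([N:7]=[N:11]1)[C:1](OC)=[CH:5]2`. The step drawn here, read from left to right, is a Diels-Alder reaction of an azine with an alkyne. Partner A is `COC(=O)C[c:6]1[n:10][n:3][cH:9][n:7][n:11]1`, which bears N3, C6, N7, C9, N10 and N11, and partner B is `[CH:5]#[C:1]OC`, which bears C1 and C5.

Read the drawing with me. Partner A is a six-membered ring of four nitrogens and two carbons. C6 carries the methylene group with the ester group on it, and C9 carries one hydrogen. Partner B is a short alkyne: C1 bears the methoxy group and C5 bears a hydrogen. Which atoms have to meet? Two bonds form, C6-C5 and C9-C1, and a bicyclic product closes. In that product C6 holds four single bonds, and C9 holds N3, N7, C1 and its hydrogen. The drawing puts double bonds at N10-N3, N11-N7 and C5-C1.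

How would somebody reason from this alone? The forecaster reasoned that the oxygen of partner B would push electron density onto C5. It thought that donation from that end into the ring should be the main interaction, and that C6-C5 should form well ahead of C9-C1. The forecaster expected C6-C5 to be the shorter forming bond at the saddle point, with C9-C1 clearly the longer. The forecaster judged the ring a good acceptor and the alkyne activated by its oxygen, so it expected a barrier below that of an unactivated pairing of this kind. It reasoned that the single weakly withdrawing substituent and the loss of the ring's stabilisation would push the other way. The forecaster concluded that a strongly exothermic step with two new sigma bonds should have an early transition state, one closer in look to the separated molecules than to the adduct.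

Now to the calculation. What kind of saddle point does it locate? It has a single imaginary frequency of 458i cm-1, and the path has a single stage.

Take the forming bonds in turn. The optimised structure has C6-C5 at 2.23 Å at the transition state. The forecast of 2.15 Å for C6-C5 turned out 0.08 Å too short, which counts as a hit. For the second forming bond you find C9-C1 at 2.16 Å. The forecast of 2.55 Å for C9-C1 turned out 0.39 Å too long. Side by side, C6-C5 at the transition state, 2.23 Å, is longer than C9-C1, 2.16 Å. The forecast that C6-C5 would be the shorter forming bond, well ahead of C9-C1, does not hold. For scale, compare C6-C5 at 1.50 Å at the product end of the path and C9-C1 at 1.49 Å. How is the motion of the saddle point shared out? Of the stretching of the two forming bonds in the imaginary mode, C9-C1 makes up 57%.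

To ask how far the bonds have come, you need a yardstick: by bond order is meant the Wiberg bond order in the IAO basis, by charge the IAO charge, at B3LYP-D3(BJ)/def2-SVP. The computed structure has a bond order of 0.30 for C6-C5 at the transition state and a bond order of 0.30 for C9-C1. Around them, the saddle point keeps a bond order of 2.37 for C5-C1, beside a bond order of 1.58 for N11-N7 and a bond order of 1.59 for N10-N3. Put as progress, C6-C5 has made 29% of its change in bond order, and C9-C1 has made 30% of its change in bond order. The two forming bonds have made 29% of their change in bond order on average. C9-C1 and C6-C5 are about equally far along at the transition state. The blind forecast that the transition state would be early holds: this is an early transition state.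

Last come the energies. The level is ωB97M-V/def2-TZVP//B3LYP-D3(BJ)/def2-SVP in the gas phase, the energies are given in electronic energy and a barrier is counted from the separated molecules, unless something else is named. Over the whole step the calculation gives a reaction energy of -49.7 kcal/mol in electronic energy between the separate, relaxed molecules of the two sides at ωB97M-V/def2-TZVP//B3LYP-D3(BJ)/def2-SVP in the gas phase. And how high is the climb? Keeping the structures of the saddle point and of the minima on both sides as B3LYP-D3(BJ)/def2-SVP gave them, the barrier in electronic energy above the separated molecules in the gas phase is 10.3 kcal/mol at B3LYP-D3(BJ)/def2-SVP, 16.6 kcal/mol at ωB97X-D/6-311+G(d,p), 14.7 kcal/mol at ωB97X-D/def2-SVP, 18.4 kcal/mol at ωB97X-D/def2-TZVP and 15.3 kcal/mol at ωB97M-V/def2-TZVP. The blind forecast of 16.0 kcal/mol for the barrier in electronic energy above the separated molecules at ωB97M-V/def2-TZVP//B3LYP-D3(BJ)/def2-SVP in the gas phase turned out 0.7 kcal/mol too high, which counts as a hit.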